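What could the forecaster see, and what was hidden? In view were the drawn reactant `C/[CH:5]=[C:9](/C)[C@H:4](O)[CH:8]=O`, the drawn product `C[C@@H:5]([CH:8]=O)/[C:9](C)=[CH:4]\O`, the list of bonds that change, and the method. Hidden was every number of the calculation. The drawings alone say this much: the formyl carbon C8 leaves the hydroxyl-bearing carbon C4 and arrives at the alkene carbon C5. C4-C8 breaks. C8-C5 forms. C4-C9 rises to a double bond. C9-C5 drops to a single bond. The reacting atoms C4, C9, C5 and C8 form a ring of four atoms at the transition state, and the carbonyl group on C8 is drawn unchanged on both sides.

How did the forecast get from there to its figures? The forecaster reasoned that a formyl carbon should migrate more easily than a saturated carbon would. It reasoned that the carbonyl carbon could use an empty orbital to bridge both ends of the three-carbon unit at once. The hydroxyl group on C4 was expected to support the allylic fragment as the old bond gives way, and the forecaster thought the enol product a comfortable arrangement. On the energy balance the forecaster expected little difference between the two ends of the path, so the saddle point should lie in the middle of the path. For the distances, the forecaster argued that the hydroxyl group should aid cleavage at C4 and that C8 would reach the methyl-bearing C5 later. The breaking bond was therefore expected to be the shorter of the two, and both were expected to be stretched beyond a normal single bond.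

What has to be known first? The geometry of the saddle point, bond by bond, with a reference for each. For the breaking bond the reference is C4-C8 measuring 1.53 Å at the reactant end of the path. The optimised saddle point has C4-C8 measuring 2.07 Å at the transition state. The forecast of 2.10 Å for C4-C8 is 0.03 Å longer than the calculated value and counts as a hit. For the new bond the reference is C8-C5 measuring 1.52 Å at the product end of the path. In the computed saddle point one finds C8-C5 measuring 2.13 Å at the transition state. On that second distance, the forecast of 2.25 Å for C8-C5 is 0.12 Å longer than the calculated value and counts as a hit.

Lengths do not say how far a bond has come; for that a bond order is needed, and a definition with it: by bond order is meant the Wiberg bond order in the IAO basis, by charge the IAO charge. The two bonds to the migrating carbon appear as C4-C8 with a bond order of 0.35 at the transition state and C8-C5 with a bond order of 0.36. The two bonds of the three-carbon unit appear as C4-C9 with a bond order of 1.21 and C9-C5 with a bond order of 1.22. Counted as progress, C4-C8 stands at 64% of its change in bond order, while C8-C5 stands at 36% of its change in bond order. How evenly the changes run is given by a synchronicity of 0.72 at the transition state, and the path has a single stage. Where on the path does the saddle point then lie? The average comes next: the two forming and breaking bonds have made 50% of their change in bond order on average at the transition state. The blind forecast that the transition state would be central holds: the saddle point is central.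

The remaining question is how high the climb is, and an energy needs its convention stated: what follows is electronic energy at B3LYP-D3(BJ)/def2-SVP in the gas phase wherever nothing else is named, with each barrier counted from the minimum at the reactant end of the path. Between the two ends the calculation gives a -2.2 kcal/mol reaction energy in electronic energy between the minima at the two ends of the path at B3LYP-D3(BJ)/def2-SVP in the gas phase. Do other functionals place the saddle point elsewhere in energy? One of them yields a 52.7 kcal/mol barrier in electronic energy above the minimum at the reactant end of the path at M06-2X/def2-TZVP//B3LYP-D3(BJ)/def2-SVP in the gas phase. The other yields a 54.9 kcal/mol barrier in electronic energy above the minimum at the reactant end of the path at ωB97M-V/def2-TZVP//B3LYP-D3(BJ)/def2-SVP in the gas phase. On the geometry's own method the migration of C8 costs a 51.3 kcal/mol barrier in electronic energy above the minimum at the reactant end of the path at B3LYP-D3(BJ)/def2-SVP in the gas phase. Set against that figure, the blind forecast of 33.0 kcal/mol for the barrier in electronic energy above the minimum at the reactant end of the path at B3LYP-D3(BJ)/def2-SVP in the gas phase lies 18.3 kcal/mol under the calculated value.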